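Two bonds have to change in `C/[C:5]([CH-:1][N+:7](c1ccncc1)=[CH2:6])=[C:9](\C)[CH3:10]>>C/[C:5](=[CH:1]/[N:7](c1ccncc1)[CH3:6])[C:9](C)=[CH2:10]`: H10-C10 breaks and H10-C6 forms. As drawn, from left to right, this step is a [1,6] shift of hydrogen from a methyl group, cis to the dipole on the far carbon of the vinyl group, to the methylene end of a vinyl azomethine ylide, giving an N-methyl-1-aminodiene.

What else do the drawn structures demand? C10 is one of two methyl carbons on C9, and C9 is double-bonded to C5, which carries a methyl group and C1. C1 is joined to N7, and N7 bears a pyridine ring and the methylene carbon C6. H10 therefore has to cross from one end of the chain C10, C9, C5, C1, N7, C6 to the other. Reading the product against the reactant, C10-C9 rises to a double bond and C5-C1 rises to a double bond. C9-C5 drops to a single bond, and N7-C6 drops to a single bond.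

That leaves several things open. Where does H10 stand at the saddle point between C10 and C6? How far has each bond travelled by then? What happens along the chain? Only after that comes the question of height.

The calculation locates a saddle point with a single imaginary frequency of 549i cm-1. To place H10, start from the reactant, which has H10-C10 measuring 1.12 Å at the reactant end of the path. The saddle point has lengths of 1.61 Å for H10-C6 and 1.22 Å for H10-C10 at the transition state, and the path ends with H10-C6 measuring 1.10 Å at the product end of the path.

A second measure comes in here: bond orders are Wiberg bond orders in the IAO basis and charges are IAO charges, at B3LYP-D3(BJ)/def2-SVP. The saddle point carries an H10-C6 bond order of 0.27 at the transition state and an H10-C10 bond order of 0.66. H10-C6 has made 25% of its change in bond order, and H10-C10 has made 26% of its change in bond order. Is one bond out in front? At the transition state, H10-C10 and H10-C6 are about equally far along. Where between reactant and product does this put the structure? The saddle point is early.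

Which bond carries the motion across the saddle? H10-C6 makes up 75% of the stretching of the two forming and breaking bonds in the imaginary mode, and H10-C10 makes up 25% of the stretching of the two forming and breaking bonds in the imaginary mode.

What charge does the moving hydrogen carry? H10 holds 0.13 e on H10 at the reactant end of the path, then 0.14 e on H10 at the transition state.

Along the chain, the saddle point has a C10-C9 bond order of 1.22 and a C5-C1 bond order of 1.37. It also has a C9-C5 bond order of 1.44 and an N7-C6 bond order of 1.23.

Now the energies. Here, unless the sentence names something else, read every energy as free energy (low modes after Grimme, 1 M) at ωB97M-V/def2-TZVP on geometries from B3LYP-D3(BJ)/def2-SVP in the gas phase and every barrier as measured from the minimum at the reactant end of the path. How high is the climb to this structure? The calculation gives a barrier of 4.6 kcal/mol at ωB97M-V/def2-TZVP//B3LYP-D3(BJ)/def2-SVP in the gas phase, in free energy (low modes after Grimme, 1 M), above the minimum at the reactant end of the path. Where does the step end? The two ends of the path are separated by a -33.5 kcal/mol reaction energy at ωB97M-V/def2-TZVP//B3LYP-D3(BJ)/def2-SVP in the gas phase, in free energy (low modes after Grimme, 1 M), between the minima at the two ends of the path.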